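Notes to self, reading the drawing of `OC[c:6]1[n:5][n:10][cH:4][n:7][n:1]1.[CH:11]#[CH:9]>>OC[C@:6]12[N:5]=[N:10][C@H:4]([N:7]=[N:1]1)[CH:9]=[CH:11]2`: the reacting carbon C6 carries a hydroxymethyl group and the reacting carbon C4 a single hydrogen.

As drawn, from left to right, this step is a Diels-Alder reaction of an azine with an alkyne.

The azine `OC[c:6]1[n:5][n:10][cH:4][n:7][n:1]1` is a tetrazine, a six-membered ring of four nitrogens and two carbons, with C6 bonded to N1 and N5, and C4 bonded to N7 and N10. The alkyne `[CH:11]#[CH:9]` is acetylene, with one hydrogen on each of C9 and C11 and no other substituent. The product `OC[C@:6]12[CH:11]=[CH:9][C@H:4]([N:10]=[N:5]1)[N:7]=[N:1]2` is one bicyclic molecule built from these two. The new bonds are C6-C11 and C4-C9. No bond between labelled atoms is gone on the product side; the rest of the change is in bond order. C6-N1, C6-N5, C4-N7 and C4-N10 each drop to a single bond. N1-N7 and N5-N10 each rise to a double bond. C11-C9 is a triple bond on the left and a double bond on the right. On the product side, C6 has the hydroxymethyl carbon, N1, N5 and C11 as neighbours, and C4 has its hydrogen, N7, N10 and C9. These two carbons are bridgeheads, joined by three bridges of two atoms each.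

The two levels differ in how the energy is computed, not in the structures: the geometries are those of B3LYP-D3(BJ)/def2-SVP; reaction energies are differences between the separate, relaxed molecules of the two sides; all energies are electronic energies in the gas phase. This step's reaction energy reads -36.6 kcal/mol at B3LYP/def2-SVP and -43.0 kcal/mol at B3LYP-D3(BJ)/def2-SVP; the shift is -6.4 kcal/mol. Among the 182 steps counted for this class, the shift has its median at -8.8 kcal/mol; -11.0 kcal/mol to -6.9 kcal/mol holds eight of ten; this step, one of those counted, lies over that span. For a further step of this class, take 8.8 kcal/mol off the value at B3LYP/def2-SVP, and the result estimates that step's reaction energy at B3LYP-D3(BJ)/def2-SVP, give or take 2.2 kcal/mol, as far as that span reaches from the median; the margin is on the shift between the two levels alone, not on how accurate either level is. On this step: -36.6 kcal/mol less 8.8 kcal/mol gives -45.4 kcal/mol; at B3LYP-D3(BJ)/def2-SVP the calculation gives -43.0 kcal/mol, 2.4 kcal/mol away, outside the margin; taken over unchanged, the value at B3LYP/def2-SVP would lie 6.4 kcal/mol from the one at B3LYP-D3(BJ)/def2-SVP.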